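`C[C:4]([CH3:5])=[CH:9]/[CH:8]=[N:3]/c1cccc(Br)c1`

The bonds to be made and broken are H5-N3 and H5-C5, in this reaction as drawn: `C[C:4]([CH3:5])=[CH:9]/[CH:8]=[N:3]/c1cccc(Br)c1>>C[C:4](=[CH2:5])/[CH:9]=[CH:8]\[NH:3]c1cccc(Br)c1`.

As drawn, from left to right, this step is a [1,5] sigmatropic shift of hydrogen from a methyl group, cis to the imine carbon and facing the lone pair of nitrogen, to the nitrogen of a 1-azadiene, giving a dienamine.

What is the molecule on the left? It is `C[C:4]([CH3:5])=[CH:9]/[CH:8]=[N:3]/c1cccc(Br)c1`, an imine joined to an alkene. Its azadiene chain of four atoms runs from N3 through C8 and C9 to C4, with double bonds at C8-N3 and C4-C9. N3 carries an aryl ring with bromine at the meta position, drawn trans to C9 across C8-N3. C4 carries two methyl groups: the one built on C5 holds H5, and the other has no label.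

What is the molecule on the right? It is `[CH2:5]=[C:4](C)/[CH:9]=[CH:8]\[NH:3]c1cccc(Br)c1`, the dienamine. Its chain of five atoms runs from C5 through C4 and C9 and C8 to N3. Across C9-C8 it is drawn with C4 and N3 cis.

Which bonds to hydrogen differ between the two sides? H5-N3 forms, and it is the new N-H bond. H5-C5 breaks, and C5, a methyl carbon on the left, is a methylene carbon on the right.

What becomes of the bonds along the chain? C5-C4 rises to a double bond, and C9-C8 rises to a double bond. C4-C9 drops to a single bond, and C8-N3 drops to a single bond.

The class is one in which one molecule becomes another; each reaction energy is the difference between the reactant and the product, each at its lowest located minimum: what the product side has, less what the reactant side has; the level is B3LYP-D3(BJ)/def2-SVP in the gas phase, for geometries and harmonic frequencies too; each species counts as an ideal gas at 1 atm, 298.15 K; what is called the entropy term is minus the temperature times the change of entropy: plus where entropy is lost, minus where it is gained.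

This step's reaction energy: 2.8 kcal/mol in electronic energy, 3.7 kcal/mol in free energy; the correction is +0.9 kcal/mol.

The entropy term alone comes to +0.2 kcal/mol: as many molecules leave as entered, and what changes is mostly vibration; the remaining +0.7 kcal/mol of the correction comes from zero-point energy and thermal enthalpy.

Across all classes, over 17,607 computed steps in which one molecule becomes another (none larger than 26 non-hydrogen atoms), +0.1 kcal/mol is the median correction, and from -1.6 kcal/mol to +3.1 kcal/mol lie four in five; where no class is known, the rule by the count of molecules adds nothing to the electronic reaction energy; keep a margin of 3.0 kcal/mol.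

For the 193 steps counted in this class alone the correction has a median of +1.1 kcal/mol and spans +0.3 kcal/mol to +1.9 kcal/mol in four cases of five; this step's own correction lies inside that range.

The class's own rule puts the reaction energy in free energy of a further step of the class at its electronic reaction energy plus 1.1 kcal/mol, margin 0.8 kcal/mol (how far that range reaches from its median: at least four in five of the counted steps stay within that margin); neither margin says how accurate a reaction energy is at this level: each measures the spread of the correction; a class whose margin is over half of its median (0.8 kcal/mol on 1.1 kcal/mol) settles the correction's sign in four cases of five and leaves its size between +0.3 kcal/mol and +1.9 kcal/mol: the sign carries over, the amount does not.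

Here the rule by the count of molecules leaves 2.8 kcal/mol as it stands, and the calculation gives 3.7 kcal/mol: a gap of 0.9 kcal/mol, inside that rule's margin of 3.0 kcal/mol.

By the class's median, 2.8 kcal/mol plus 1.1 kcal/mol, the estimate for this step is 3.9 kcal/mol: a gap of 0.2 kcal/mol to the computed 3.7 kcal/mol, inside the class's margin of 0.8 kcal/mol; here the class's rule comes nearer.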